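`C[C:5]1([N:4]=[C:3]=O)CC=[CH:8]1`

The bonds that change lie in a ring of four atoms: C3, N4, C5 and C8. In the reactant `C[C:5]1([N:4]=[C:3]=O)CC=[CH:8]1`, C5 is a ring carbon of a cyclobutene. It bears a methyl group and the isocyanate nitrogen N4, and it is bonded to the alkene carbon C8 and to a methylene group. C3 is the isocyanate carbon, held between N4 and oxygen. In the product `C[C:5]1=[N:4][C:3](=O)[CH:8]=CC1`, C8 is bonded to C3, which has become a carbonyl carbon inside a six-membered ring. Between the two drawn structures, C3-C8 forms and C5-C8 breaks. C5-N4 rises to a double bond, and C3-N4 drops to a single bond. The alkene carbon thus changes its partner within the four-atom ring, and the four-membered carbocycle becomes a six-membered ring that contains nitrogen.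

How long are the two carbon-carbon contacts of C8 at the saddle point? The calculation gives this geometry: C5-C8 at the transition state, 2.00 Å, is longer than C3-C8, 1.86 Å. How far has each bond changed there? For what comes next, charges are IAO charges and bond orders are Wiberg bond orders in the IAO basis, at B3LYP-D3(BJ)/def2-SVP on the data set's geometries. On the share of change of each bond: C3-C8 stands at 49% of its change in bond order at the transition state, and C5-C8 stands at 57% of its change in bond order. The calculation also gives a synchronicity of 0.92 at the transition state. What of the two bonds to nitrogen? The calculation gives a bond order of 1.12 for C5-N4 at the transition state and a bond order of 1.49 for C3-N4. Where does charge sit on the three carbon atoms of the ring? The calculation places -0.28 e on C8, 0.34 e on C5 and 0.46 e on C3. Does the saddle point look like the reactant or like the product? By the calculated bond orders, the transition state is central.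

How high is the barrier for an exchange of bonds within so small a ring? On the convention used, energies are given in electronic energy at B3LYP-D3/TZVP in the gas phase, unless something else is named, and a barrier is counted from the reactant as the data set optimised it on its own. The energies are the RGD1 data set's own, at B3LYP-D3/TZVP; the set assigned the saddle point to this reaction with a trained classifier and reports no path followed from it at a DFT level; bond orders and charges are ours, at B3LYP-D3(BJ)/def2-SVP on the data set's geometries. The calculation gives a barrier of 59.1 kcal/mol in electronic energy at B3LYP-D3/TZVP in the gas phase (above the reactant as the data set optimised it on its own). How do the two sides compare? The calculation gives a reaction energy of -20.4 kcal/mol in electronic energy at B3LYP-D3/TZVP in the gas phase (between the molecules of the two sides, each as the data set optimised it on its own). For the way back, the calculation gives a reverse barrier of 79.5 kcal/mol in electronic energy at B3LYP-D3/TZVP in the gas phase (above the product as the data set optimised it on its own).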